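What sits on the reacting atoms? In the reactant `C[C:6](=O)[NH:7][CH2:1]C` the nitrogen N7 stands between two carbons. One is the carbonyl carbon C6, which bears an oxygen and a methyl group. The other is C1, which bears a methyl group and the hydrogen H1. N7 itself carries one hydrogen.

Which bonds have to change? The products are the imine `[H]/[N:7]=[CH:1]/C` and the aldehyde `C[CH:6]=O`. C1-H1 breaks and N7-C6 breaks. C6-H1 forms. C1-N7 rises to a double bond. The reacting atoms C1, N7, C6 and H1 form a ring of four atoms at the transition state.

What would one expect from the structures alone? The forecaster reasoned that a hydrogen handed between two carbons inside so small a ring would find weak overlap. It reasoned further that the amide bond would have to give up its delocalisation before the new bonds could repay the cost, so the barrier should be very high. The forecaster pictured H1 closer to C1 than to C6 at the saddle point. It reasoned that C6 would become a good acceptor only once the nitrogen had largely departed, so C1-H1 should be further along than C6-H1.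

The saddle point and the energies are the RGD1 data set's: electronic energies at B3LYP-D3/TZVP in the gas phase, each side as the set optimised it, each molecule on its own. The set assigned the saddle point to this reaction with a trained classifier and reports no path followed from it at a DFT level. Bond orders (Wiberg, IAO basis) and IAO charges are ours, at B3LYP-D3(BJ)/def2-SVP on the set's geometries.

Where does H1 stand in the four-membered ring? The optimised saddle point has 1.30 Å for C6-H1 and 1.59 Å for C1-H1 and 1.74 Å for N7-C6 at the transition state. On the forming bond: the forecast of 1.42 Å for C6-H1 was 0.12 Å too long, which counts as a hit. The forecast of 1.36 Å for C1-H1 was 0.23 Å too short.

How far has each bond come? In terms of bond order, C6-H1 has made 60% of its change in bond order, and C1-H1 has made 70% of its change in bond order. For the amide bond, N7-C6 has made 51% of its change in bond order. As to the two bonds that hold H1, the blind forecast that C1-H1 would be further along than C6-H1 at the transition state has the numbers leaning in its favour: they put C1-H1 ahead, though not by enough on every measure for a firm call.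

Which side does the saddle point look like? On average the three forming and breaking bonds stand at 60% of their change in bond order at the transition state, and the saddle point is late.

How high is the climb? The calculation finds a barrier above the reactant that comes to 86.3 kcal/mol. Concerning that height, the blind forecast of 68.0 kcal/mol for the barrier was 18.3 kcal/mol too low.

How do the two sides compare? The imine and the aldehyde stand at a reaction energy of 36.3 kcal/mol. For the way back there remains a reverse barrier above the separate products that comes to 50.0 kcal/mol.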